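How high is the barrier for `Fc1ccccc1[CH2:8][OH:9].C1CC1[N:3]=[CH2:7]>>Fc1ccccc1[CH:8]=[O:9].C1CC1[NH:3][CH3:7]`, and how far does that number differ from one level of theory to the next?

Start with the bonds: H8-C7 and H9-N3 form, while H8-C8 and O9-H9 break. So H9 passes from O9 to N3, and H8 passes from C8 to C7. C8-O9 rises to a double bond and C7-N3 drops to a single bond. The fluorine and both rings stay as drawn on the two sides.

The step drawn here, read from left to right, is an uncatalysed transfer of two hydrogens from an alcohol to an imine.

The saddle point and the minima on both sides were optimised at B3LYP-D3(BJ)/def2-SVP in gas phase, and every other level here is a single point on those structures. Two questions are open. How high does the saddle point stand above the two separated molecules? And what is the reaction energy at each level?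

For the energies that answer them, unless something else is named, an energy here is an electronic energy at B3LYP-D3(BJ)/def2-SVP in the gas phase and a barrier is counted from the separated molecules.

The geometry's own level is the place to begin. There the step has a 17.0 kcal/mol barrier above the separated molecules, in electronic energy at B3LYP-D3(BJ)/def2-SVP in the gas phase. Beside it stands a reaction energy of -11.0 kcal/mol between the separate, relaxed molecules of the two sides, in electronic energy at B3LYP-D3(BJ)/def2-SVP in the gas phase.

Now take the single points, one name at a time, beginning with B3LYP/def2-SVP. The calculation gives a 23.5 kcal/mol barrier above the separated molecules, in electronic energy at B3LYP/def2-SVP//B3LYP-D3(BJ)/def2-SVP in the gas phase. The two sides are then separated by a reaction energy of -10.9 kcal/mol between the separate, relaxed molecules of the two sides, in electronic energy at B3LYP/def2-SVP//B3LYP-D3(BJ)/def2-SVP in the gas phase. In electronic energy in the gas phase, the change from B3LYP-D3(BJ)/def2-SVP to B3LYP/def2-SVP//B3LYP-D3(BJ)/def2-SVP raises the barrier, counted from the separated molecules, by 6.5 kcal/mol.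

Next comes PBE0-D3(BJ)/def2-TZVP. This single point has a 19.5 kcal/mol barrier above the separated molecules, in electronic energy at PBE0-D3(BJ)/def2-TZVP//B3LYP-D3(BJ)/def2-SVP in the gas phase. For the whole step we find a reaction energy of -9.4 kcal/mol between the separate, relaxed molecules of the two sides, in electronic energy at PBE0-D3(BJ)/def2-TZVP//B3LYP-D3(BJ)/def2-SVP in the gas phase. In electronic energy in the gas phase, the change from B3LYP-D3(BJ)/def2-SVP to PBE0-D3(BJ)/def2-TZVP//B3LYP-D3(BJ)/def2-SVP raises the barrier, counted from the separated molecules, by 2.5 kcal/mol.

The next pair differs in basis set, so take its members one after the other. The opening member has a 25.3 kcal/mol barrier above the separated molecules, in electronic energy at M06-2X/6-31G(d)//B3LYP-D3(BJ)/def2-SVP in the gas phase. The two sides show a reaction energy of -10.5 kcal/mol between the separate, relaxed molecules of the two sides, in electronic energy at M06-2X/6-31G(d)//B3LYP-D3(BJ)/def2-SVP in the gas phase. In electronic energy in the gas phase, the change from B3LYP-D3(BJ)/def2-SVP to M06-2X/6-31G(d)//B3LYP-D3(BJ)/def2-SVP raises the barrier, counted from the separated molecules, by 8.3 kcal/mol.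

Its partner is M06-2X/6-311+G(d,p). The same saddle point now carries a 27.5 kcal/mol barrier above the separated molecules, in electronic energy at M06-2X/6-311+G(d,p)//B3LYP-D3(BJ)/def2-SVP in the gas phase. Across the step stands a reaction energy of -7.5 kcal/mol between the separate, relaxed molecules of the two sides, in electronic energy at M06-2X/6-311+G(d,p)//B3LYP-D3(BJ)/def2-SVP in the gas phase. In electronic energy in the gas phase, the change from B3LYP-D3(BJ)/def2-SVP to M06-2X/6-311+G(d,p)//B3LYP-D3(BJ)/def2-SVP raises the barrier, counted from the separated molecules, by 10.5 kcal/mol.

That leaves ωB97X-D/def2-TZVP. The saddle point has a 25.5 kcal/mol barrier above the separated molecules, in electronic energy at ωB97X-D/def2-TZVP//B3LYP-D3(BJ)/def2-SVP in the gas phase. The step as a whole has a reaction energy of -10.0 kcal/mol between the separate, relaxed molecules of the two sides, in electronic energy at ωB97X-D/def2-TZVP//B3LYP-D3(BJ)/def2-SVP in the gas phase. In electronic energy in the gas phase, the change from B3LYP-D3(BJ)/def2-SVP to ωB97X-D/def2-TZVP//B3LYP-D3(BJ)/def2-SVP raises the barrier, counted from the separated molecules, by 8.5 kcal/mol.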